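`CCC=[C:4]=[O:9].CC(C)[C:2](C)=[C:5]=O`

In the reaction as drawn, an ethyl group sits next to the reacting carbon C4, and a methyl and an isopropyl group sit directly on the reacting carbon C2: `CCC=[C:4]=[O:9].CC(C)[C:2](C)=[C:5]=O>>CC/C=[C:4]1\[O:9][C:5](=O)[C@@:2]1(C)C(C)C`. The step drawn here, read from left to right, is a [2+2] cycloaddition of two ketenes to a 4-alkylidene beta-lactone (the diketene type).

The molecule `CCC=[C:4]=[O:9]` is ethylketene. Its ketene unit runs from a carbon bearing one hydrogen and the ethyl group, through the middle carbon C4, to the oxygen O9. C4 carries no hydrogen and no substituent; it has one double bond to its carbon neighbour and one to O9. The molecule `C[C:2](=[C:5]=O)C(C)C` is isopropyl(methyl)ketene. Its end carbon C2 bears the methyl and isopropyl groups and no hydrogen, and it is double-bonded to the middle carbon C5. C5 in turn has a double bond to an unlabelled oxygen.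

The two ketenes react through different double bonds: ethylketene through its carbon-oxygen double bond C4-O9, and its partner through its carbon-carbon double bond C2-C5. C2-C4 forms, joining the substituted end of one ketene to the middle carbon of the other. C5-O9 forms, joining the middle carbon of that other ketene to the oxygen of ethylketene. C2-C5 drops to a single bond, and C4-O9 drops to a single bond. Two bonds form, and no bond breaks as drawn.

The product `CC/C=[C:4]1\[O:9][C:5](=O)[C@@:2]1(C)C(C)C` contains a new four-membered ring of three carbons and one oxygen, with C2, C4, O9 and C5 in that order around it. C2 now bears four carbon substituents and is drawn as a defined stereocentre. C4 carries the double bond to the ethyl-bearing carbon outside the ring, and C5 is the lactone carbonyl carbon.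

In this class two molecules meet at the saddle point; level, geometries and harmonic frequencies: B3LYP-D3(BJ)/def2-SVP; ideal gases, 298.15 K, 1 atm each; barriers count from the separated molecules. The Gibbs free energy of activation is the electronic barrier plus the changes in zero-point energy and thermal enthalpy, plus the entropy term, which is minus the temperature times the change in entropy. A correction of +15.1 kcal/mol leads from 16.1 kcal/mol in electronic energy to 31.2 kcal/mol in free energy. Two molecules become one unit at the saddle point, so free motion turns into vibration: the entropy term alone comes to +14.4 kcal/mol. 272 reactions counted for the class: a median correction of +14.0 kcal/mol, four in five between +13.1 kcal/mol and +14.9 kcal/mol; here it lies over that range. Among these reactions a correction of +14.0 kcal/mol brought the electronic barrier to the one in free energy, within a margin of 0.9 kcal/mol, in at least four cases in five. Here: 16.1 kcal/mol plus 14.0 kcal/mol makes 30.1 kcal/mol, against 31.2 kcal/mol computed: 1.1 kcal/mol apart, outside the margin.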